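How does the step `FC(F)(F)[C:3]#[N+:6][S-:1].c1coc([CH:8]=[O:9])n1>>FC(F)(F)[C:3]1=[N:6][S:1][C@@H:8](c2ncco2)[O:9]1` run, and how high is its barrier? Two bonds form, C3-O9 and S1-C8. O9-C8 drops to a single bond, and C3-N6, drawn triple on the left, is drawn double on the right.

The step drawn here, read from left to right, is a 1,3-dipolar cycloaddition of a nitrile sulfide to a carbonyl group.

Partner A is `FC(F)(F)[C:3]#[N+:6][S-:1]`, which bears S1, C3 and N6, and partner B is `[O:9]=[CH:8]c1ncco1`, which bears C8 and O9. In partner A, N6 stands between S1 and C3, the two ends that take up the new bonds. The trifluoromethyl group sits on C3, and C8 carries a hydrogen and a ring holding one oxygen and one nitrogen. The product is a five-membered ring. Three questions are open: how far the two new bonds have come at the transition state, which partner gives up electrons, and how high the barrier is.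

The optimised saddle point has a single imaginary frequency of 339i cm-1 and lengths of 1.92 Å for C3-O9 and 2.76 Å for S1-C8 at the transition state. For comparison, the finished ring has C3-O9 measuring 1.36 Å at the product end of the path and S1-C8 measuring 1.89 Å. Bond orders are Wiberg bond orders in the IAO basis and charges are IAO charges, at B3LYP-D3(BJ)/def2-SVP. On that scale the transition state carries a bond order of 0.33 for C3-O9 at the transition state and a bond order of 0.26 for S1-C8. The two multiple bonds stand at a bond order of 2.20 for C3-N6 and a bond order of 1.55 for O9-C8. Counted over the whole path, C3-O9 has made 31% of its change in bond order, and S1-C8 has made 29% of its change in bond order. Which of the two has come further? At the transition state, C3-O9 and S1-C8 are about equally far along, with a synchronicity of 0.97 at the transition state. Where does this point lie between the two ends? This is an early transition state, and the path runs in one stage.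

Which partner gives up electrons on the way to this point? Partner A has given up 0.06 e of charge at the transition state, and partner B has taken up 0.06 e of charge at the transition state. On the orbital side, the gap from the HOMO of partner B to the LUMO of partner A at B3LYP-D3(BJ)/def2-SVP, 5.9 eV, is larger than the gap from the HOMO of partner A to the LUMO of partner B at B3LYP-D3(BJ)/def2-SVP, 4.6 eV.

How high is the barrier, and where does the step end? What follows is electronic energy at ωB97M-V/def2-TZVP on geometries from B3LYP-D3(BJ)/def2-SVP in the gas phase, with each barrier counted from the separated molecules, wherever nothing else is named. The climb to the transition state comes out as a barrier of 2.8 kcal/mol above the separated molecules, in electronic energy at ωB97M-V/def2-TZVP//B3LYP-D3(BJ)/def2-SVP in the gas phase. The calculation puts the end of the step at a -47.1 kcal/mol reaction energy between the separate, relaxed molecules of the two sides, in electronic energy at ωB97M-V/def2-TZVP//B3LYP-D3(BJ)/def2-SVP in the gas phase.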